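`O=[C:9]=[CH:8]Br.CN(C)c1ccc([CH:7]=[O:4])cc1>>CN(C)c1ccc([C@@H:7]2[C@H:8](Br)[C:9](=O)[O:4]2)cc1`

`O=[C:9]=[CH:8]Br.Fc1ccc([CH:7]=[O:4])cc1>>O=[C:9]1[C@@H:8](Br)[C@@H:7](c2ccc(F)cc2)[O:4]1`

One class holds both reactions shown: taken from left to right as drawn, either one is a [2+2] cycloaddition of a ketene with a carbonyl compound to a beta-lactone.

The two reactions differ at one position: C7 bears a 4-(dimethylamino)phenyl group in the 4-(dimethylamino)phenyl member and a 4-fluorophenyl group in the 4-fluorophenyl member. The left-hand side of each reaction holds two separate molecules, bromoketene and an aromatic aldehyde. In the ketene, C8 bears the bromine and is double-bonded to C9; in the aldehyde, C7 is double-bonded to O4. The right-hand side of each reaction holds one molecule, a beta-lactone, whose ring has four atoms. For both members, the right-hand side has two bonds that the left-hand side has not: C8-C7 and C9-O4 are new bonds, and these close the ring through C7, C8, C9 and O4. C8-C9 drops to a single bond, and C7-O4 drops to a single bond. The changed group sits on C7, an atom whose bonds change, on each side: on the left-hand side C7 is the carbonyl carbon of the aldehyde, and on the right-hand side it is a ring atom bonded to O4 and C8. Within the group, the part that differs, the dimethylamino group or the fluorine, stands away from the atoms whose bonds change, at the para carbon of the benzene ring, counted from the carbon bonded to C7.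

Neither the kind of energy nor the medium changes: each number is an electronic reaction energy in the gas phase; a reaction energy is, for both members, the difference between the separate, relaxed molecules of the two sides, left-hand side subtracted from right-hand side; at neither level is a structure relaxed again: reactants and products stand as optimised at B3LYP-D3(BJ)/def2-SVP; a difference of 1.0 kcal/mol or less is too close to call; above that, the lower reaction energy is the more negative or less positive one.

At M06-2X/def2-TZVP the reaction energy of the 4-(dimethylamino)phenyl member is -29.0 kcal/mol and that of the 4-fluorophenyl member -30.4 kcal/mol: a difference of 1.4 kcal/mol, and the 4-fluorophenyl member lies lower.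

The 4-(dimethylamino)phenyl member's reaction energy at ωB97M-V/def2-TZVP amounts to -31.0 kcal/mol, the 4-fluorophenyl member's to -32.2 kcal/mol, so that the 4-fluorophenyl member lies 1.2 kcal/mol lower.

On paper, the 4-fluorophenyl member's reaction forwards and the 4-(dimethylamino)phenyl member's backwards add up to an exchange, whose energy is the 4-fluorophenyl member's reaction energy less the 4-(dimethylamino)phenyl member's.

On going from M06-2X/def2-TZVP to ωB97M-V/def2-TZVP the reaction energy of the 4-(dimethylamino)phenyl member shifts by -2.0 kcal/mol, the one of the 4-fluorophenyl member by -1.8 kcal/mol; the difference was -1.4 kcal/mol and becomes -1.2 kcal/mol: a change of 0.2 kcal/mol.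

In this class, where 461 pairs of 357 reactions are counted, a reaction energy shifts by 1.6 kcal/mol in the median, a difference by 0.3 kcal/mol (sizes only); eight in ten differences change by 0.5 kcal/mol at most; a lower member is named at M06-2X/def2-TZVP in 388 pairs; at ωB97M-V/def2-TZVP that member stays lower in 384, gives way in none, and the call is too close in 4; this pair was itself counted.

For one more pair from the class, estimate the difference at ωB97M-V/def2-TZVP by the one at M06-2X/def2-TZVP; eight times out of ten the two lie within 0.5 kcal/mol; the lower member stays the lower in 384 of 388 pairs that can be ranked; single reaction energies are shifted at least twice as much, 1.6 kcal/mol against 0.3 kcal/mol in the median; the accuracy of either level is not what these counts test.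

This pair: a change of 0.2 kcal/mol in the difference, within the 0.5 kcal/mol that covers eight pairs in ten; the 4-fluorophenyl member stays the lower member, at M06-2X/def2-TZVP and at ωB97M-V/def2-TZVP.

How often such an estimate holds was counted on some computed cases of the class; for further cases it may hold less often.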